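`C[CH2:7][N:1]1[CH2:2][C@H:5]1CO`

Student: In this aziridine rearrangement, how do I follow which bond goes when, and where does the top of the path lie?

Tutor: Start with the ring of atoms in which the bonds change. At the transition state the reacting atoms form a ring of four atoms: C7, N1, C5 and C2. Now read the structures. The reactant is `C[CH2:7][N:1]1[CH2:2][C@H:5]1CO`, a three-membered ring made of N1, C2 and C5, with an ethyl group attached to N1 through C7 and a hydroxymethyl group on C5. The product is `C[CH2:7][CH2:2]/[N:1]=[CH:5]/CO`, an open chain. Compare the two drawings atom by atom. C7 is bonded to N1 on the left and to C2 on the right, so C7-N1 breaks and C7-C2 forms. C2 and C5 are neighbours in the small ring and are apart in the chain, so C2-C5 breaks. N1-C5 rises to a double bond. N1 stays bonded to C2 throughout, and so the ethyl group ends up lengthening the chain on nitrogen by one carbon.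

That leaves three questions. Do the changes at C7 and the opening of the ring happen in one stroke or one after the other? Where on the way does the transition state come? And how high is the top?

Two conventions come ahead of any number. On the bonds, charges are IAO charges and bond orders are Wiberg bond orders in the IAO basis. On the energies, what follows is electronic energy at B3LYP-D3(BJ)/def2-SVP in the gas phase wherever nothing else is named, with each barrier counted from the minimum at the reactant end of the path.

Now walk the path from the reactant end. Look at where C7 stands between N1 and C2, and at the ring bond C2-C5: 1% into the stretch of the path in which the bonds change, the electronic energy at B3LYP-D3(BJ)/def2-SVP in the gas phase stands at 68.5 kcal/mol above the minimum at the reactant end of the path; C7-C2 is 2.13 Å long (bond order 0.08), C2-C5 is 1.42 Å long (1.04), C7-N1 is 1.62 Å long (0.85).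

Where is the top from here? In the calculation, the transition state comes at 30% of the stretch of the path in which the bonds change. The climb to it comes out as a barrier of 93.3 kcal/mol in electronic energy above the minimum at the reactant end of the path at B3LYP-D3(BJ)/def2-SVP in the gas phase. A single-point energy on the same geometry gives a barrier of 89.7 kcal/mol in electronic energy above the minimum at the reactant end of the path at ωB97M-V/def2-TZVP//B3LYP-D3(BJ)/def2-SVP in the gas phase.

Beyond the top, keep your eye on the same three distances, and ask what is left of the three-membered ring once C7 has found its new partner: 76% into the stretch of the path in which the bonds change, the electronic energy at B3LYP-D3(BJ)/def2-SVP in the gas phase stands at 62.3 kcal/mol above the minimum at the reactant end of the path; C7-C2 is 1.53 Å long (bond order 0.97), C2-C5 is 1.85 Å long (0.39), C7-N1 is 2.32 Å long (0.03).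

Set the two sets of lengths and bond orders side by side yourself, bond by bond. What remains is the question of sequence for the migration and the ring opening. On the new bond and the ring bond, along the path C7-C2 changes before C2-C5. On the two bonds that break, along the path C2-C5 lags behind C7-N1.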